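How high is the barrier of this allylic azide step in two kinds of calculation, and what do I allow for on a next step of its kind?

Start with the groups on the reacting atoms in `CC(=O)/[CH:1]=[CH:9]/[CH2:2][N:8]=[N+:5]=[N-:3]>>CC(=O)[C@@H:1]([CH:9]=[CH2:2])[N:3]=[N+:5]=[N-:8]`: an acetyl group sits on C1, and the azide hangs from C2 through N8. As drawn, from left to right, this step is a [3,3]-sigmatropic shift of an allylic azide (Winstein rearrangement).

Now walk along the reactant from the carbonyl end. The carbonyl carbon of the acetyl group is bonded to C1, and C1 also carries one hydrogen. A double bond joins C1 to C9, which carries one hydrogen as well. A single bond joins C9 to C2, a methylene carbon, and C2 holds N8. From N8 the azide runs through the central atom N5, with its formal positive charge, to the terminal atom N3, with its formal negative charge. The six atoms C1, C9, C2, N8, N5 and N3 make an open chain, and the acetyl group stands at its C1 end.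

Next, take the bonds that change. N3-C1 forms, and N8-C2 breaks. C2-C9 rises to a double bond, and C9-C1 drops to a single bond. Both nitrogen-nitrogen links of the azide are drawn double on each side of the arrow, but the ends of the azide have traded roles: N3 is now the atom bonded to carbon, and N8 is the terminal atom with the formal negative charge.

In the product, C1 is a stereocentre bearing the acetyl group, one hydrogen, the azide through N3, and a vinyl group made of C9 and C2.

Both barriers are electronic energies in the gas phase, counted from the reactant at its lowest located minimum, on geometries from B3LYP-D3(BJ)/def2-SVP. 26.0 kcal/mol at B3LYP-D3(BJ)/def2-SVP, 28.5 kcal/mol at ωB97M-V/def2-TZVP: this step's barrier moves by +2.5 kcal/mol between the two. In its class, 46 steps computed alike, the same change comes to +2.6 kcal/mol in the median and to between +2.3 kcal/mol and +3.3 kcal/mol in eight of ten: this step lies inside that span. A next step of this class computed alike: its barrier at B3LYP-D3(BJ)/def2-SVP plus the class's median, give or take 0.7 kcal/mol, is what to expect at ωB97M-V/def2-TZVP: it held in eight of ten or more of these steps. For this step too the sum came within the allowance: 28.6 kcal/mol, 0.1 kcal/mol from its barrier at ωB97M-V/def2-TZVP; taken as it is, the barrier at B3LYP-D3(BJ)/def2-SVP misses that at ωB97M-V/def2-TZVP by 2.5 kcal/mol; this step is itself among the 46 steps counted.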